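`C=CC[N+:1](=[CH2:4])[O-:3].C1CC1[CH:9]=[CH2:2]>>C=CC[N:1]1[CH2:4][CH2:2][C@H:9](C2CC2)[O:3]1`

`C=CC[N+:1](=[CH2:4])[O-:3].CC(=O)N[CH:9]=[CH2:2]>>C=CC[N:1]1[CH2:4][CH2:2][C@@H:9](NC(C)=O)[O:3]1`

The pair shown is made of two reactions of a single class: each time, from left to right as drawn, a 1,3-dipolar cycloaddition of a nitrone to an alkene.

One group is changed between the two: the cyclopropyl member carries a cyclopropyl group on C9 of the alkene, and the acetamido member carries an acetamido group there, attached through its nitrogen. On the left-hand side of each reaction stand two separate molecules. One is the same allyl nitrone in both, `C=CC[N+:1](=[CH2:4])[O-:3]`, with a formal plus charge on N1, a formal minus charge on O3 and a methylene end, C4, double-bonded to N1. The other is the alkene, `[CH2:2]=[CH:9]C1CC1` in the cyclopropyl member and `[CH2:2]=[CH:9]NC(C)=O` in the acetamido member, with C2 as its methylene end and C9 as the carbon bearing the group. On the right-hand side stands one molecule, `C=CC[N:1]1[CH2:4][CH2:2][C@H:9](C2CC2)[O:3]1` in the cyclopropyl member and `C=CC[N:1]1[CH2:4][CH2:2][C@@H:9](NC(C)=O)[O:3]1` in the acetamido member, with a five-membered ring of N1, C4, C2, C9 and O3. Two bonds form in both reactions: C4-C2 and O3-C9. C4-N1 drops to a single bond, C2-C9 drops to a single bond, and the formal charges on N1 and O3 are gone. On both sides the group sits on C9, an atom whose bonds change: on the left an alkene carbon, on the right a ring carbon bonded to O3 and C2.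

The reaction energies compared are electronic ones, from the single level B3LYP-D3(BJ)/def2-SVP; in the solvent model no structure is relaxed again: reactants and products stand as optimised in the gas phase; both reaction energies are defined alike: the difference between the separate, relaxed molecules of the two sides, with the left-hand side subtracted; lower means further towards the negative; at 1.0 kcal/mol or less apart, two reaction energies are too close to call.

In the gas phase the reaction energy of the cyclopropyl member is -32.2 kcal/mol and that of the acetamido member -32.2 kcal/mol; the two are the same to the tenth: too close to call.

In a conductor-like polarizable continuum model of acetonitrile, -29.1 kcal/mol is computed as the reaction energy of the cyclopropyl member, -27.9 kcal/mol as that of the acetamido member; the two differ by 1.2 kcal/mol, with the cyclopropyl member the lower.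

On paper, the acetamido member's reaction forwards and the cyclopropyl member's backwards add up to an exchange, whose energy is the acetamido member's reaction energy less the cyclopropyl member's.

As the medium changes, the cyclopropyl member's reaction energy shifts by +3.1 kcal/mol, the acetamido member's by +4.3 kcal/mol: the difference goes from 0.0 kcal/mol to +1.2 kcal/mol, a change of 1.2 kcal/mol.

For 286 counted pairs from 353 reactions of the class, by size, reaction energies shift by 3.9 kcal/mol in the median and differences change by 0.7 kcal/mol; eight in ten differences change by no more than 1.4 kcal/mol; 195 pairs can be ranked in the gas phase, and in the conductor-like model of acetonitrile the ranking is unchanged in 161, reversed in none and lost, as too close, in 34; this pair is one of the pairs counted for the class.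

Looking ahead to the next pair of this class, take the difference in the conductor-like model of acetonitrile to be its value in the gas phase: within 1.4 kcal/mol of that value eight times out of ten; of the 195 ranked pairs the ranking survives in 161; a difference changes by 0.7 kcal/mol in the median, a reaction energy on its own shifts by 3.9 kcal/mol: at least twice as much; agreement between the two settings is counted; the accuracy of the continuum model is a separate matter.

For this pair the rule is off by 1.2 kcal/mol, a miss within the 1.4 kcal/mol that covers eight pairs in ten; no ranking can be given in the gas phase; in the conductor-like model of acetonitrile the cyclopropyl member is the lower.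

How often such an estimate holds was counted on some computed cases of the class; for further cases it may hold less often.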